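Seeing the two structures, the forecaster thought of a ring closure between a four-carbon chain of two double bonds and a single double bond. For my own bookkeeping: partner A is `[CH2:2]=[CH:1][C:7](=[CH2:8])Cl`, which bears C1, C2, C7 and C8, and partner B is `O=C1CC[CH:9]=[C:3]1Br`, which bears C3 and C9. The chlorine stands on C7, the bromine on C3, and C3 is also the ring carbon next to the ketone carbon. C2-C3 forms and C8-C9 forms, which joins a new six-membered ring to the five-membered one in `O=C1CC[C@@H]2CC(Cl)=CC[C@]12Br`. The path looked at is the exo one, and the reacting atoms form a ring of six atoms at the saddle point.

Now the reasoning behind the guesses. The forecaster reasoned that the ketone polarises the double bond of the enone, and that C9 would be its electron-poor end. It expected bonding at C9 to run ahead, so the contact from C8 should be the shorter of the two. C3 would become a carbon with four non-hydrogen neighbours, and the forecaster thought that this and a weaker pull on electrons there should hold the contact from C2 back. The chlorine on C7 was expected to leave that sense of unevenness unchanged. For the barrier, the forecaster pictured a plain diene meeting an enone with only the ketone to help, and it expected the bromine-bearing centre to add some cost. The forecaster judged that both new contacts would still be long at the saddle point, and that the partners would be only slightly deformed there, so it guessed an early transition state.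

On to the computed geometry, taking the bond at the bromine-bearing carbon as the starting point. The optimised saddle point has C2-C3 at 2.50 Å at the transition state, against C2-C3 at 1.52 Å at the product end of the path. The blind forecast of 2.45 Å for C2-C3 at the transition state is 0.05 Å shorter than the calculated value and counts as a hit. The other new bond comes out as C8-C9 at 2.06 Å, and the path ends with C8-C9 at 1.55 Å at the product end of the path. For this distance, the blind forecast of 2.15 Å for C8-C9 at the transition state is 0.09 Å longer than the calculated value and counts as a hit.

How far have the bonds come at that point? A note on terms: by bond order is meant the Wiberg bond order in the IAO basis, by charge the IAO charge, at B3LYP-D3(BJ)/def2-SVP. In the calculation C2-C3 has made 23% of its change in bond order at the transition state, while C8-C9 has made 48% of its change in bond order. The old double bonds are caught in mid-change, with C3-C9 with a bond order of 1.39 and C7-C8 with a bond order of 1.42; over the whole step these and C1-C2 drop to single bonds, while C1-C7 becomes the new double bond. Charge moves between the two molecules as well: partner A has given up 0.11 e of charge at the transition state. Counting both new bonds, on average the two forming bonds stand at 35% of their change in bond order at the transition state. As to where the saddle point lies on the path, the blind forecast that the transition state would be early holds: the saddle point is early.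

That leaves the energies. The convention I use: unless something else is named, an energy here is an electronic energy at ωB97M-V/def2-TZVP on geometries from B3LYP-D3(BJ)/def2-SVP in the gas phase, and a barrier is counted from the separated molecules. The whole addition comes with a -45.4 kcal/mol reaction energy in electronic energy between the separate, relaxed molecules of the two sides at ωB97M-V/def2-TZVP//B3LYP-D3(BJ)/def2-SVP in the gas phase. The climb to the exo saddle point is a barrier of 21.5 kcal/mol in electronic energy above the separated molecules at ωB97M-V/def2-TZVP//B3LYP-D3(BJ)/def2-SVP in the gas phase. Against that number, the blind forecast of 19.0 kcal/mol for the barrier in electronic energy above the separated molecules at ωB97M-V/def2-TZVP//B3LYP-D3(BJ)/def2-SVP in the gas phase lies 2.5 kcal/mol under the calculated value.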